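The forecaster could see two drawn structures, the list of bonds that change, and the method and medium in which the answer was wanted. It could see no energy, no length and no bond order from the calculation. In the naming used here, partner A is `[NH:1]=[C:4]=O`, which bears N1 and C4, and partner B is `[CH-:3]=[N+:7]=[O:6]`, which bears C3, O6 and N7. As drawn, partner B is a chain of three heavy atoms with a formal negative charge on C3 and a formal positive charge on N7. Partner A is a cumulated chain in which C4 stands between N1 and an oxygen atom. The whole step reads `[O:6]=[N+:7]=[CH-:3].O=[C:4]=[NH:1]>>O=[c:4]1[cH:3][n:7][o:6][nH:1]1`. C4-C3 forms and N1-O6 forms, and the product `O=[c:4]1[cH:3][n:7][o:6][nH:1]1` is a ring of five atoms that keeps a carbonyl group at C4 and an N-H bond at N1.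

From these structures the forecaster reasoned toward the geometry of the saddle point. It thought that C3, with its carbanion character, would meet the most electrophilic centre of partner A at C4. The carbon-carbon contact was therefore expected to be within bonding range at the transition state. The forecaster mistakenly judged the oxygen end of partner B to be a poorer nucleophile, though in a nitrile oxide such as this the oxygen is the nucleophilic end, and it judged N1 to be only weakly electrophilic, so that on its reasoning the N1-O6 separation should still be much longer there. For the barrier, the forecaster argued that a small, unsubstituted dipole and a good acceptor carbon should make the addition easy. Against this it reasoned that both chains would have to bend and that the oxygen-nitrogen bond would give little support at the saddle point. It assumed a bound complex of the two partners as the starting point of the climb. The forecaster pictured an energy-releasing reaction, in which two sigma bonds would be bought with two pi bonds, and it concluded that the saddle point would lie midway along the path.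

The geometry comes first. In the optimised saddle point the reacting atoms form a ring of five atoms, and the carbon-carbon contact is found as C4-C3 at 1.78 Å at the transition state. On that distance, the forecast of 2.15 Å for C4-C3 is 0.37 Å longer than the calculated value. The second contact of the ring appears as N1-O6 at 2.24 Å. The forecast of 2.45 Å for N1-O6 is 0.21 Å longer than the calculated value.

How far have the two new bonds come at this point? A convention is needed for the answer: bond orders are Wiberg bond orders in the IAO basis and charges are IAO charges, at B3LYP-D3(BJ)/def2-SVP. By that count, C4-C3 stands at 56% of its change in bond order at the transition state, and N1-O6 stands at 26% of its change in bond order. Over the pair, the two forming bonds have made 41% of their change in bond order on average. Regarding the place of the saddle point on the path, the blind forecast that the transition state would be central holds: this is a central transition state.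

The energies remain, and their convention applies throughout: what follows is electronic energy at ωB97M-V/def2-TZVP on geometries from B3LYP-D3(BJ)/def2-SVP in the gas phase wherever nothing else is named, with each barrier counted from the complex of the two partners. The calculation gives a -0.5 kcal/mol reaction energy in electronic energy between the minima at the two ends of the path at ωB97M-V/def2-TZVP//B3LYP-D3(BJ)/def2-SVP in the gas phase. The climb to the saddle point is obtained as a barrier in electronic energy above the complex of the two partners at ωB97M-V/def2-TZVP//B3LYP-D3(BJ)/def2-SVP in the gas phase that comes to 48.2 kcal/mol. For this height, the blind forecast of 18.0 kcal/mol for the barrier in electronic energy above the complex of the two partners at ωB97M-V/def2-TZVP//B3LYP-D3(BJ)/def2-SVP in the gas phase lies 30.2 kcal/mol under the calculated value.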